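In `[H]/[N:2]=[CH:6]\O` the nitrogen N2 carries one hydrogen and is drawn with a double bond to C6, and C6 in turn bears a hydroxyl group and a hydrogen. In `[CH2:1]=[C:5]=[O:3]` the terminal carbon C1 holds the hydrogen H1 and is joined to the central carbon C5, which is drawn with a double bond to the oxygen O3. The product `O[CH:6]([O:3][C:5]#[CH:1])[NH2:2]` shows what has to happen between them. Two bonds form: N2-H1 forms and C6-O3 forms. One bond breaks: C1-H1 breaks. In the drawn structures C5-C1 becomes the triple bond of an ethynyl ether, C5-O3 drops to a single bond, and C6 ends as a carbon with four single bonds, to the hydroxyl group, the amino nitrogen N2, the ether oxygen O3 and its hydrogen. At the saddle point the reacting atoms N2, C6, O3, C5, C1 and H1 form a ring of six atoms. The saddle point and the minima on both sides of it were optimised at B3LYP-D3(BJ)/def2-SVP in the gas phase, and each of the two further levels is a single point on those geometries. How high is the barrier of this step, and by how much does the number differ between the levels? The convention comes before any energy: unless something else is named, an energy here is an electronic energy at B3LYP-D3(BJ)/def2-SVP in the gas phase, and a barrier is counted from the separated molecules. As for the single points with one of the other levels, in electronic energy in the gas phase, the change from B3LYP-D3(BJ)/def2-SVP to M06-2X/def2-TZVP//B3LYP-D3(BJ)/def2-SVP raises the barrier, counted from the separated molecules, by 4.0 kcal/mol. For the remaining level, in electronic energy in the gas phase, the change from B3LYP-D3(BJ)/def2-SVP to ωB97M-V/def2-TZVP//B3LYP-D3(BJ)/def2-SVP raises the barrier, counted from the separated molecules, by 5.4 kcal/mol. Set side by side in the same order of levels, the barrier in electronic energy above the separated molecules in the gas phase, always with the saddle point and the minima on both sides as optimised at B3LYP-D3(BJ)/def2-SVP, comes to 30.6 kcal/mol at B3LYP-D3(BJ)/def2-SVP, 34.6 kcal/mol at M06-2X/def2-TZVP and 36.1 kcal/mol at ωB97M-V/def2-TZVP.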